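Notes to self on the cycloaddition of `C[C:5](C)=[N+:7]=[N-:2]` with `C/[CH:4]=[CH:8]/C=O`.

The ring in which everything happens has five atoms: C5, N7 and N2 from the diazo compound, C8 and C4 from the alkene of the enal. With labels the whole thing is `C[C:5](C)=[N+:7]=[N-:2].C/[CH:4]=[CH:8]/C=O>>C[C:5]1(C)[N:7]=[N:2][C@H:8](C=O)[C@H:4]1C`. In `C[C:5](C)=[N+:7]=[N-:2]`, C5 carries two methyl groups, N7 is the middle nitrogen with the formal positive charge, and N2 is the end nitrogen with the formal negative charge. In `C/[CH:4]=[CH:8]/C=O`, C4 carries the methyl group and C8 carries the aldehyde group.

Reading the product `C[C:5]1(C)[N:7]=[N:2][C@H:8](C=O)[C@H:4]1C` against these: C5-C4 forms and N2-C8 forms, which closes the ring. C4-C8 drops to a single bond. C5-N7 drops to a single bond too. The formal charges on the two nitrogens are gone in the product, and the nitrogen-nitrogen double bond sits inside the new ring. The methyl group on C4 and the aldehyde group on C8 end up on neighbouring ring carbons, each a stereocentre. In the transition state, the aldehyde's carbonyl group is s-cis to the reacting C4-C8 double bond.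

Questions to carry along the path. Is there one stage or are there two? Where on the path does the transition state lie? How high is it? Do the two new bonds close together, or one after the other?

Bookkeeping for what comes next: charges are IAO charges and bond orders are Wiberg bond orders in the IAO basis. And for the energies: barriers are counted from the complex of the two partners; unless something else is named they are given in electronic energy, in the gas phase, at B3LYP-D3(BJ)/def2-SVP.

On the number of stages, the path runs in one stage. No intermediate to look for, then, and only one top to locate.

Now walk from the reactant end. The thing to look at is the pair of gaps, carbon to carbon on one side of the ring and nitrogen to carbon on the other, at the top of the profile. In the calculation, the transition state comes at 35% of the stretch of the path in which the bonds change. At that spot, 35% into the stretch of the path in which the bonds change, the electronic energy at B3LYP-D3(BJ)/def2-SVP in the gas phase stands at 10.2 kcal/mol above the complex of the two partners; C5-C4 is 2.17 Å long (bond order 0.40), N2-C8 is 2.44 Å long (0.21).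

For the height of the top, counted as a barrier, the geometry level has a barrier in electronic energy above the complex of the two partners at B3LYP-D3(BJ)/def2-SVP in the gas phase that comes to 10.2 kcal/mol. The single-point check on the same geometry yields a barrier in electronic energy above the complex of the two partners at ωB97M-V/def2-TZVP//B3LYP-D3(BJ)/def2-SVP in the gas phase that comes to 11.4 kcal/mol.

How does that position count when it is judged by the bonds? Here judged by how far the bond changes have come, the transition state is early.

Next, move to the product end of the stretch and look at the same two gaps again, plus the energy relative to the starting complex. There, 97% into the stretch of the path in which the bonds change, the electronic energy at B3LYP-D3(BJ)/def2-SVP in the gas phase stands at 17.8 kcal/mol below the complex of the two partners; C5-C4 is 1.58 Å long (bond order 0.93), N2-C8 is 1.66 Å long (0.84).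

That leaves the question of timing for the two new bonds. A handy marker is the place where each bond has done the middle of its change. For the carbon-carbon side, C5-C4 reaches half of its change at 41% of the stretch of the path in which the bonds change. For the nitrogen-carbon side, N2-C8 reaches half of its change at 63% of that stretch. As the computed verdict on the sequence, along the path N2-C8 lags behind C5-C4.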